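`CC[C:9](CC)=[CH:6][CH2:7][N:8]=[N+:4]=[N-:5]`

Two ethyl groups sit on C9, one end of the carbon-carbon double bond, and the azide sits on C7, the methylene carbon joined to the other end of that double bond, C6: `CC[C:9](CC)=[CH:6][CH2:7][N:8]=[N+:4]=[N-:5]>>CC[C:9](CC)([CH:6]=[CH2:7])[N:5]=[N+:4]=[N-:8]`. The step drawn here, read from left to right, is a [3,3]-sigmatropic shift of an allylic azide (Winstein rearrangement). In the reactant, C9 carries no hydrogen: its bonds go to the two ethyl groups and, as a double bond, to C6. C6 carries one hydrogen and stands between C9 and C7. C7 carries two hydrogens and is bonded to N8, the azide nitrogen attached to carbon. The three nitrogens are joined in the order N8, N4, N5. N4, the middle one, carries the formal positive charge, and N5, the outer one, carries the formal negative charge. N5 has no carbon on it as drawn. One bond forms and one breaks in this step. N5-C9 forms, joining the outer nitrogen to the carbon with the two ethyl groups. N8-C7 breaks, parting the methylene carbon from N8. Between the carbons, C6-C9 drops to a single bond and C7-C6 rises to a double bond. Both nitrogen-nitrogen links are drawn as double bonds on each side of the arrow. New in the product is the azide on C9, bound through N5, next to the two ethyl groups and a vinyl group made up of C6 and C7. N8 is now the outer nitrogen and carries the formal negative charge. Both barriers are electronic energies in the gas phase, counted from the reactant at its lowest located minimum, on geometries from B3LYP-D3(BJ)/def2-SVP. -3.1 kcal/mol: by so much this step's barrier moves from B3LYP/def2-SVP, 26.1 kcal/mol, to B3LYP-D3(BJ)/def2-SVP, 23.0 kcal/mol. For that change the class's median is -2.7 kcal/mol over 54 steps computed alike; eight of ten lie between -3.1 kcal/mol and -2.2 kcal/mol; this step lies at the lower edge of that span. What to allow for on a next step of this class computed alike: 0.5 kcal/mol around the barrier at B3LYP/def2-SVP with the class's median added, as in eight of ten or more of these steps. For this step the sum is 23.4 kcal/mol and the barrier at B3LYP-D3(BJ)/def2-SVP 23.0 kcal/mol: 0.4 kcal/mol apart, within the allowance; with nothing added the two barriers lie 3.1 kcal/mol apart; this step is itself among the 54 steps counted.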